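`Br[C:1]([CH:4]=[CH2:7])=[CH2:3].C1COC(C[CH:9]=[O:8])O1`

A bromine atom sits on C1 of the diene `[CH2:7]=[CH:4][C:1](=[CH2:3])Br`. It is the only substituent on that chain, and it stands beside the methylene end C3 and beside C4, whose other neighbour is the second methylene end, C7. The partner `[O:8]=[CH:9]CC1OCCO1` presents an aldehyde: C9 is double-bonded to O8, bears one hydrogen, and is linked through a methylene group to the acetal carbon of a five-membered ring with two oxygen atoms. Drawn with its labels, the reaction is `Br[C:1]([CH:4]=[CH2:7])=[CH2:3].C1COC(C[CH:9]=[O:8])O1>>Br[C:1]1=[CH:4][CH2:7][O:8][C@H:9](CC2OCCO2)[CH2:3]1`. As drawn, from left to right, this step is a hetero-Diels-Alder reaction of a diene with a heterodienophile.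

Two bonds form, C3-C9 and C7-O8, and they close the six-membered ring of `Br[C:1]1=[CH:4][CH2:7][O:8][C@H:9](CC2OCCO2)[CH2:3]1`, in which O8 stands between C7 and C9. In the same step C9-O8 drops to a single bond, C3-C1 and C4-C7 each drop to a single bond, and C1-C4 rises to a double bond. The bromine atom stays on C1, and the side chain with its acetal stays on C9, a stereocentre as drawn.

The saddle point of this step and the minima on both sides were optimised at B3LYP-D3(BJ)/def2-SVP; every other level discussed is a single point on those structures. At the saddle point the reacting atoms form a ring of six atoms, and the transition state is exo. How high is the barrier at each level? What reaction energy does each level assign to the step? And how far does each single-point barrier stand from the barrier at the level of the optimisation?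

Unless the sentence names something else, read every energy as electronic energy at B3LYP-D3(BJ)/def2-SVP in the gas phase and every barrier as measured from the separated molecules. For the optimised structures, the calculation arrives at a barrier that comes to 16.2 kcal/mol above the separated molecules, in electronic energy at B3LYP-D3(BJ)/def2-SVP in the gas phase. With a different basis set, the first single point returns a barrier that comes to 15.7 kcal/mol above the separated molecules, in electronic energy at B3LYP-D3(BJ)/6-31G(d)//B3LYP-D3(BJ)/def2-SVP in the gas phase. The second single point, with a different functional on that same basis set, yields a barrier that comes to 19.1 kcal/mol above the separated molecules, in electronic energy at M06-2X/6-31G(d)//B3LYP-D3(BJ)/def2-SVP in the gas phase. The third pairs another functional with the basis set of the optimisation and yields a barrier that comes to 14.5 kcal/mol above the separated molecules, in electronic energy at PBE0-D3(BJ)/def2-SVP//B3LYP-D3(BJ)/def2-SVP in the gas phase.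

Now the two ends of the step, the separated reactants and the product. The optimisation level assigns a -30.1 kcal/mol reaction energy between the separate, relaxed molecules of the two sides, in electronic energy at B3LYP-D3(BJ)/def2-SVP in the gas phase. The first single point returns a -30.2 kcal/mol reaction energy between the separate, relaxed molecules of the two sides, in electronic energy at B3LYP-D3(BJ)/6-31G(d)//B3LYP-D3(BJ)/def2-SVP in the gas phase. From the second comes a -36.3 kcal/mol reaction energy between the separate, relaxed molecules of the two sides, in electronic energy at M06-2X/6-31G(d)//B3LYP-D3(BJ)/def2-SVP in the gas phase. The third yields a -38.3 kcal/mol reaction energy between the separate, relaxed molecules of the two sides, in electronic energy at PBE0-D3(BJ)/def2-SVP//B3LYP-D3(BJ)/def2-SVP in the gas phase.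

That leaves the distance of each single-point barrier from the barrier of the optimisation level, taken in the same sequence. For the first single point, set against B3LYP-D3(BJ)/def2-SVP, B3LYP-D3(BJ)/6-31G(d)//B3LYP-D3(BJ)/def2-SVP moves the barrier, counted from the separated molecules, by 0.5 kcal/mol: the two values count as about the same; both barriers are in electronic energy in the gas phase. For the second, set against B3LYP-D3(BJ)/def2-SVP, M06-2X/6-31G(d)//B3LYP-D3(BJ)/def2-SVP raises the barrier, counted from the separated molecules, by 2.9 kcal/mol; both barriers are in electronic energy in the gas phase. For the third, set against B3LYP-D3(BJ)/def2-SVP, PBE0-D3(BJ)/def2-SVP//B3LYP-D3(BJ)/def2-SVP lowers the barrier, counted from the separated molecules, by 1.7 kcal/mol; both barriers are in electronic energy in the gas phase. Outside that comparison, ωB97M-V/def2-TZVP, which benchmarks usually find more accurate, gives this step a barrier of 23.5 kcal/mol and a reaction energy of -28.6 kcal/mol on the same geometries.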